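Which bonds have to be made and broken in `[N-:2]=[N+:1]=[O:6].COC(OC)/[CH:8]=[CH:4]/C>>COC(OC)[C@@H:8]1[O:6][N:1]=[N:2][C@H:4]1C`, and how high is the barrier of that step?

The step drawn here, read from left to right, is a 1,3-dipolar cycloaddition of nitrous oxide to an alkene.

Two bonds form: O6-C8 and N2-C4. No bond breaks outright as drawn. C8-C4, the double bond of the alkene, drops to a single bond, and O6-N1 drops to a single bond as well. Nitrous oxide is a chain of three atoms, N2, N1 and O6, with N1 in the middle carrying the formal positive charge and N2 at the end carrying the formal negative one. The alkene is drawn trans. C4 carries a methyl group and one hydrogen. C8 carries one hydrogen and a dimethoxymethyl group, whose carbon holds two methoxy groups and one hydrogen. The oxygen end of the chain bonds to the carbon with the dimethoxymethyl group, and the nitrogen end bonds to the carbon with the methyl group. The product is a five-membered ring of O6, N1, N2, C4 and C8, and N1 and N2 carry no formal charge there. C8 and C4 are stereocentres in the product, each with its configuration drawn.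

As its zero a barrier has the separated molecules; every structure stays as optimised in the gas phase; a solvent model changes the energy alone; the barriers told here are electronic energies, all at B3LYP-D3(BJ)/def2-SVP. In a conductor-like polarizable continuum model of acetonitrile this step's barrier is 23.5 kcal/mol; in the SMD (solvation model based on density) continuum model of acetonitrile it is 22.0 kcal/mol; the shift with the change of model is -1.5 kcal/mol. In the class as counted, 284 steps, the same change of model shifts the barrier by -1.5 kcal/mol in the median, and by -1.9 kcal/mol to -1.2 kcal/mol in eight of ten; this step, itself counted, lies within that span. Where a further step of this class comes in, take 1.5 kcal/mol off its barrier in the conductor-like model of acetonitrile to estimate the one in the SMD model of acetonitrile; the margin on that is 0.4 kcal/mol, the span's greatest distance from the median; the margin is on the shift alone, not on how true either model is. Put to this step, the rule gives 23.5 kcal/mol less 1.5 kcal/mol, or 22.0 kcal/mol: to the tenth the barrier computed in the SMD model of acetonitrile; without the 1.5 kcal/mol of the rule the gap is 1.5 kcal/mol.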